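Which bonds form and which break in this step? Take the drawing first.

`[Ni:1]([Br:3])(<-[P:5](C1CCCCC1)(C1CCCCC1)C1CCCCC1)[CH2:4][CH2:6]c1c2c(c(Cl)c(c1O)O)CN(C(=O)/C=C/c1cccnc1)CC2>>[NiH:1]<-1([Br:3])(<-[P:5](C2CCCCC2)(C2CCCCC2)C2CCCCC2)<-[CH:6](c2c(O)c(c(Cl)c3c2CCN(C3)C(=O)/C=C/c2cccnc2)O)=[CH2:4]1`

As drawn, Ni1-H6 forms while C6-H6 breaks; C6 joins Ni1 as part of the bound alkene. The drawing shows a beta-hydride elimination at nickel. Arrows mark ligand atoms that lend electrons to the metal, and arrows from neighbouring carbons stand together for one side-on hold. Both energies and geometries come from OrbMol v2, a neural network potential.

Now read what sits on the metal. Ni1 holds a two-carbon chain: C4 is a methylene carbon bonded to Ni1, and C6 is bonded to C4, to H6 and to a benzene ring. That benzene ring carries two hydroxyl groups and a chlorine atom, and it shares an edge with a second ring that holds a nitrogen. This nitrogen belongs to an amide, and its acyl group is a propenoyl chain ending in a pyridine ring. In the starting complex Ni1 carries tricyclohexylphosphine and bromide. In the end drawing, C6 keeps its benzene ring and C4 is a terminal methylene carbon of the alkene. Br3 and P5 stay on Ni1 in both drawings, and the fused rings, the amide and the pyridine ring pass through the step untouched.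

The drawing leaves some questions open. Is anything already holding C6 and H6 at the start? The drawing omits it, but at the start H6 and C6 are already held by Ni1, an agostic contact. Where do the groups lie around the metal? On Ni1, C4 lies opposite P5 at the start and the former H6 opposite Br3 at the end; forms with the ligands rearranged were not computed. Which spin state does the complex take? The complex was taken as a singlet throughout.

Let the geometry tell the rest of the story. In the reactant form C6-H6 is 1.23 Å, and in the reactant form Ni1-C6 comes to 2.10 Å. The angle C6-H6-Ni1 is 96° in the reactant form. Ni1-C4 is 1.89 Å in the reactant form and 2.03 Å at the saddle point. How does the contact between metal and hydrogen develop along the path? Ni1-H6 goes from 1.58 Å through 1.43 Å at the transition state to 1.44 Å. No length is given for C6-H6 at the saddle point, where the method is less sure. What happens to the link between the two carbons as the alkene takes form? In the reactant form C4-C6 is 1.47 Å, at the saddle point 1.40 Å, in the product form 1.36 Å. And the other ligands on Ni1? Ni1-P5 is 2.25 Å in the reactant form, 2.18 Å at the saddle point and 2.14 Å in the product form. In the reactant form Ni1-Br3 is 2.31 Å, at the transition state 2.35 Å, in the product form 2.37 Å.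

OrbMol v2 approximates ωB97M-V/def2-TZVPD; a small network taught at this level on similar steps corrected its electronic energies. Now the energies: how much does the climb cost? The zero is the first minimum, in gas-phase electronic energy. The path passes through a saddle point 4.6 kcal/mol above the start. The barrier is that of a single starting conformer. The second minimum sits 3.5 kcal/mol above the first. Zero-point energy is not part of the electronic energies, while a hydrogen moves in this step. With zero-point energy the reverse barrier lies under one kcal/mol. One barrier of the step, forward or back, lies near the method's error.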